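As drawn, `[OH:1][CH2:6][CH2:7][CH3:8]>>[CH2:8]=[CH2:7].[O:1]=[CH2:6].[H][H]` starts from propanol: a hydroxyl group sits on the methylene carbon C6, a further methylene carbon, C7, stands next to it, and a methyl carbon, C8, ends the chain. In this step, as in every member of its class, a hydrogen-hydrogen bond forms, a carbon-carbon bond breaks, a carbon-hydrogen bond breaks, a hydrogen-oxygen bond breaks, a carbon-carbon single bond becomes a double bond and a carbon-oxygen single bond becomes a double bond; the members are steps that start from one molecule, all from two public data sets and recomputed here. The class takes in which changing bonds share an atom and leaves out all else in a structure; in size the members go up to 8 non-hydrogen atoms. The chain carries no substituent beyond the hydroxyl group, and the oxygen O1 is its only atom other than carbon and hydrogen. Of the reacting hydrogens, H1 is the hydroxyl hydrogen on O1 and H8 is one of the three hydrogens on C8, so the two stand on the atoms at the two ends of the chain. C7, which lies between them, carries two hydrogens of its own, as does C6. Three single bonds break in this one step: O1-H1, C8-H8 and the chain bond C7-C6. At the transition state the six atoms H1, O1, C6, C7, C8 and H8 form a ring. The new bond H8-H1 makes dihydrogen. C8-C7 rises to a double bond, which leaves ethene, with two hydrogens on each of C8 and C7. C6-O1 rises to a double bond, which leaves formaldehyde, with two hydrogens on C6 and nothing further on O1. In this class one molecule passes through the saddle point; its barriers here are measured from the minimum at the reactant end of the path, at B3LYP-D3(BJ)/def2-SVP, gas phase, on that level's own geometries and harmonic frequencies. A barrier with zero-point energy is the electronic barrier plus the change in the energy that vibrations retain at absolute zero. The electronic barrier of this step, 83.9 kcal/mol, becomes 76.2 kcal/mol with zero-point energy: the correction amounts to -7.7 kcal/mol. 41 steps of the class are counted: their median correction is -7.3 kcal/mol, and four of five run from -8.4 kcal/mol to -6.2 kcal/mol; this step's correction lies inside that range. An estimate for a further step of the class: its electronic barrier with 7.3 kcal/mol taken off, give or take 1.1 kcal/mol; at least four counted steps in five bear that out. 83.9 kcal/mol less 7.3 kcal/mol leaves 76.6 kcal/mol; computed: 76.2 kcal/mol; the gap, 0.4 kcal/mol, lies inside the margin. This step's electronic barrier is better taken from ωB97M-V/def2-TZVP, which on the same geometries gives 92.1 kcal/mol.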